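Let us put the step on the board: `CC(=O)/[C:2]([CH:11]=[CH2:10])=[CH:4]/[CH:1]=[CH:3]\[C:7](C)=[CH2:6]>>CC(=O)[C:2]1=[CH:11]/[CH2:10][CH2:6]\[C:7](C)=[CH:3]/[CH:1]=[CH:4]\1`.

One bond has to be made, C10-C6, and it joins the two methylene ends of the chain. No bond has to be broken outright. What remains is a reshuffling of the double bonds along the chain: C10-C11, C2-C4, C1-C3 and C7-C6 each drop to a single bond, while C11-C2, C4-C1 and C3-C7 each rise to a double bond. Count the atoms from one end to the other: C10, C11, C2, C4, C1, C3, C7 and C6 make eight, so an eight-membered ring closes. The acetyl group stays on C2 and the methyl group stays on C7, now as substituents of the ring. As drawn, from left to right, this step is an 8 pi electrocyclic ring closure of an octatetraene. The barrier is counted from the lowest conformer of the tetraene; the reactant end of the computed path is a coiled form of the chain that lies above that conformer, so a height counted from that end is smaller and is not the barrier of the reaction.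

Now the questions we want on the board. How high is the saddle point that separates the chain from the ring? And how far does that height differ from one level to the next, on the same set of optimised structures? The saddle point and the minima on both sides were optimised at B3LYP-D3(BJ)/def2-SVP, and B3LYP-D3(BJ)/def2-TZVP and M06-2X/6-311+G(d,p) enter as single points on those structures. The level is B3LYP-D3(BJ)/def2-SVP in the gas phase, the energies are given in electronic energy and a barrier is counted from the reactant at its lowest located minimum, unless something else is named.

We take the shifts ahead of the barriers. We keep one functional and change the basis set. In electronic energy in the gas phase, the change from B3LYP-D3(BJ)/def2-SVP to B3LYP-D3(BJ)/def2-TZVP//B3LYP-D3(BJ)/def2-SVP raises the barrier, counted from the reactant at its lowest located minimum, by 1.1 kcal/mol. Then we bring in another functional along with another basis set. In electronic energy in the gas phase, the change from B3LYP-D3(BJ)/def2-SVP to M06-2X/6-311+G(d,p)//B3LYP-D3(BJ)/def2-SVP raises the barrier, counted from the reactant at its lowest located minimum, by 2.2 kcal/mol.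

Now the heights themselves, in the same order of levels, beginning with the level of the geometries. On the geometries optimised at B3LYP-D3(BJ)/def2-SVP, the saddle point's and those of the minima on both sides, the barrier in electronic energy above the reactant at its lowest located minimum in the gas phase comes to 7.8 kcal/mol at B3LYP-D3(BJ)/def2-SVP, 8.9 kcal/mol at B3LYP-D3(BJ)/def2-TZVP and 10.0 kcal/mol at M06-2X/6-311+G(d,p).

That leaves the two ends of the step: how far apart do the chain and the ring lie in energy? The calculation gives a reaction energy of -17.3 kcal/mol at B3LYP-D3(BJ)/def2-SVP in the gas phase, in electronic energy, between the reactant and the product, each at its lowest located minimum. With the next single point we write down a reaction energy of -14.2 kcal/mol at B3LYP-D3(BJ)/def2-TZVP//B3LYP-D3(BJ)/def2-SVP in the gas phase, in electronic energy, between the reactant and the product, each at its lowest located minimum. The last single point brings a reaction energy of -20.1 kcal/mol at M06-2X/6-311+G(d,p)//B3LYP-D3(BJ)/def2-SVP in the gas phase, in electronic energy, between the reactant and the product, each at its lowest located minimum.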